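Two bonds have to be made in `[CH2:2]=[S+:3][O-:5].C[C:9]#[C:7]c1ccccn1>>C[C:9]1=[C:7](c2ccccn2)[O:5][S:3][CH2:2]1`: C2-C9 ties the methylene carbon of the first reactant to the alkyne carbon that carries the methyl group, and O5-C7 ties the oxygen to the alkyne carbon that carries the pyridine ring. No bond is drawn as broken outright. C2-S3 is double on the left and drops to a single bond on the right, C9-C7 is triple on the left and double on the right, and S3-O5 is drawn single on both sides. The step drawn here, read from left to right, is a 1,3-dipolar cycloaddition of a sulfine (a thiocarbonyl oxide) to an alkyne.

In the first reactant C2, S3 and O5 form a chain of three atoms with S3 in the middle; S3 bears a positive formal charge and O5 a negative one, and on the right of the drawing both are neutral. C7 and C9 are the two ends of the triple bond in the second reactant. The two ends of the chain meet the two ends of the triple bond, so a ring of five atoms closes: C2, S3, O5, C7 and C9. The pyridine ring stays on C7 and the methyl group on C9.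

Two matters lie open: where along the path the transition state lies, and how the two new bonds are timed. For the energies that enter now, unless something else is named, an energy here is an electronic energy at B3LYP-D3(BJ)/def2-SVP in the gas phase, and a barrier is counted from the complex of the two partners. Charges are IAO charges and bond orders are Wiberg bond orders in the IAO basis.

Take C2-C9 and O5-C7 on the way up: at 24% of the stretch of the path in which the bonds change the electronic energy at B3LYP-D3(BJ)/def2-SVP in the gas phase is 19.7 kcal/mol above the complex of the two partners, with C2-C9 at 2.12 Å (bond order 0.35), O5-C7 at 2.51 Å (0.16). Where does the transition state lie? The transition state comes at 27% of the stretch of the path in which the bonds change. Judged by how far the bond changes have come, the transition state is early. How high does it stand? The calculation finds a barrier of 19.9 kcal/mol in electronic energy above the complex of the two partners at B3LYP-D3(BJ)/def2-SVP in the gas phase. Beside that stands a barrier of 27.0 kcal/mol in electronic energy above the complex of the two partners at ωB97M-V/def2-TZVP//B3LYP-D3(BJ)/def2-SVP in the gas phase.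

Which of the two new bonds has come further at that saddle point? At the transition state, O5-C7 is less advanced than C2-C9. Do C2-C9 and O5-C7 change together or one after the other? Along the path O5-C7 lags behind C2-C9. In numbers, C2-C9 reaches half of its change at 32% of the stretch of the path in which the bonds change, and O5-C7 reaches half of its change at 64% of that stretch. The path runs in one stage.

Now the atoms to look at are O5 and C7, with C2 and C9 beside them: at 74% of the stretch of the path in which the bonds change the electronic energy at B3LYP-D3(BJ)/def2-SVP in the gas phase is 6.2 kcal/mol below the complex of the two partners, with C2-C9 at 1.55 Å (bond order 0.95), O5-C7 at 1.93 Å (0.65). At 74% of that stretch the path is not yet at its end: the energy there lies 51.9 kcal/mol above the minimum at the product end of the path. The calculation gives a reaction energy of -58.1 kcal/mol in electronic energy between the minima at the two ends of the path at B3LYP-D3(BJ)/def2-SVP in the gas phase. The def2-SVP basis is too small for the bonds of oxidised sulfur. B3LYP-D3(BJ)/def2-SVP puts this step's reaction energy too low: on the same geometries ωB97M-V/def2-TZVP gives -47.7 kcal/mol.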